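Both reactants, `C[C@@H:5]1[N:6]=[N:1][CH2:8][CH:7]=[C:2]1C[Si](C)(C)C` and `C[C@@H:5]1[N:6]=[N:1][CH2:8][CH:7]=[C:2]1O[Si](C)(C)C`, are drawn as the same six-membered ring. It holds a carbon-carbon double bond, C2-C7, and a nitrogen-nitrogen double bond, N1-N6. C5 links N6 to C2 and carries a methyl group, while C8 links N1 to C7 and carries two hydrogens. The two members differ in one group on C2: a (trimethylsilyl)methyl group in one, a trimethylsiloxy group in the other. The reaction, written here for the (trimethylsilyl)methyl member as `C[Si](C)(C)C[C:2]1=[CH:7][CH2:8][N:1]=[N:6][C@H:5]1C>>C[Si](C)(C)C/[C:2](=[CH:5]/C)[CH:7]=[CH2:8].[N:6]#[N:1]`, opens the ring and sends off dinitrogen. C5-N6 and C8-N1 break. C5-C2 rises to a double bond, as does C7-C8, N1-N6 rises to a triple bond, and C2-C7 drops to a single bond. The varied group therefore sits on an atom with no breaking bond of its own. That atom stands next to C5, which loses its bond to N6, and it is an inner carbon of the diene that forms.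

The forecaster reasoned that the pi system forming across C5, C2, C7 and C8 would run straight through C2. It expected the oxygen lone pair of the trimethylsiloxy group to delocalize into this growing system. The forecaster argued that donor character on the diene half should help, since the leaving dinitrogen fragment would be electron poor. The forecaster assumed that this donation would also stabilise the reactant double bond, but that the transition state would gain more. The forecaster judged that the (trimethylsilyl)methyl group would be only a weak donor. It expected the trimethylsiloxy member to have the lower barrier, and it guessed a definite gap between the two.

Barriers are counted from the reactant at its lowest located minimum; unless something else is named they are given in electronic energy, in the gas phase, at ωB97M-V/def2-TZVP//B3LYP-D3(BJ)/def2-SVP. The blind forecast that the trimethylsiloxy member would have the lower barrier does not hold: the barrier in electronic energy above the reactant at its lowest located minimum at ωB97M-V/def2-TZVP//B3LYP-D3(BJ)/def2-SVP in the gas phase for the (trimethylsilyl)methyl member, 17.2 kcal/mol, is lower than that for the trimethylsiloxy member, 18.3 kcal/mol. As for the size of the gap, the blind forecast of 1.5 kcal/mol for the gap by which the trimethylsiloxy member would lie below the other, both barriers taken in electronic energy above the reactant at its lowest located minimum at ωB97M-V/def2-TZVP//B3LYP-D3(BJ)/def2-SVP in the gas phase, came out 2.6 kcal/mol too large. Going from one member to the other, the barrier in electronic energy above the reactant at its lowest located minimum at ωB97M-V/def2-TZVP//B3LYP-D3(BJ)/def2-SVP in the gas phase of the trimethylsiloxy member lies 1.1 kcal/mol above that of the (trimethylsilyl)methyl member.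

The transition states come next. The bond orders are of Wiberg's kind, in the IAO basis and the charges are IAO charges, at B3LYP-D3(BJ)/def2-SVP. C2 stands next to C5, and the bond to ask about at that carbon is C5-N6; the other breaking bond is C8-N1. How do these two bonds stand in each member? At the transition state of the (trimethylsilyl)methyl member, C8-N1 and C5-N6 are about equally far along, and C5-N6 and C8-N1 are about equally far along at the transition state of the trimethylsiloxy member. Along the path, the transition state is central in both members. Across the reacting atoms, the two members are about the same in the share of its change in bond order that C5-N6 has made, the share of its change in bond order that C8-N1 has made, the charge on C8, the charge on N1 and the charge on N6, all at the transition state. At C5 itself, the carbon bonded to C2, the charge on C5 at the transition state of the (trimethylsilyl)methyl member, -0.06 e, is more positive than that at the transition state of the trimethylsiloxy member, -0.09 e.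

Where the step ends, with the diene and dinitrogen apart, the reaction energy in electronic energy between the separate, relaxed molecules of the two sides at ωB97M-V/def2-TZVP//B3LYP-D3(BJ)/def2-SVP in the gas phase for the trimethylsiloxy member, -35.1 kcal/mol, is lower than that for the (trimethylsilyl)methyl member, -33.8 kcal/mol. For the method of the geometries, the barrier in electronic energy above the reactant at its lowest located minimum at B3LYP-D3(BJ)/def2-SVP in the gas phase for the trimethylsiloxy member, 14.6 kcal/mol, is higher than that for the (trimethylsilyl)methyl member, 13.0 kcal/mol.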